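`CCC[C:9]#[N+:4][CH-:1][C:6]1=[C:7]([CH3:2])CCC1>>CCC/[CH:9]=[N:4]/[CH:1]=[C:6]1/CCC[C:7]1=[CH2:2]`

`Fc1ccccc1[C:9]#[N+:4][CH-:1][C:6]1=[C:7]([CH3:2])CCC1>>Fc1ccccc1/[CH:9]=[N:4]/[CH:1]=[C:6]1/CCC[C:7]1=[CH2:2]`

Taken from left to right as drawn, each of the two reactions is a [1,6] shift of hydrogen from a methyl group, cis to the dipole on the far carbon of the vinyl group, to the nitrile carbon of a C-vinyl nitrile ylide, giving a 2-azatriene.

The single change between the two reactions is the group on C9: the propyl member has a propyl chain there, the 2-fluorophenyl member a benzene ring with fluorine on the ring carbon next to the one bonded to C9. On the left-hand side of each reaction stands the nitrile ylide. C9 is triply bonded to N4, which bears the positive charge; N4 is joined to C1, a carbon with one hydrogen and the negative charge; C1 is joined to C6 of a five-membered ring, in which C6 is double-bonded to C7; and C7 carries the methyl carbon C2, one of whose hydrogens is H2. On the right-hand side stands the uncharged azatriene, in which C9 is double-bonded to N4. H2-C9 is the new bond, and H2-C2 breaks. C2-C7 rises to a double bond, and C2 is a methylene end outside the ring. C6-C1 also rises to a double bond. C7-C6 drops to a single bond. The changed group is bonded directly to C9 on both sides, so it stands on an atom whose bonds change. In the 2-fluorophenyl member the fluorine stands further off, on the ring.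

Lower means further towards the negative; at 1.0 kcal/mol or less apart, two reaction energies are too close to call; only the kind of energy changes; level and medium stay B3LYP-D3(BJ)/def2-SVP and the gas phase; the structures of reactants and products were optimised once, at B3LYP-D3(BJ)/def2-SVP, and their harmonic frequencies come from that level too; right-hand side less left-hand side, taken between the reactant and the product, each at its lowest located minimum: that is either member's reaction energy; zero-point correction means adding, for each molecule, the energy that its harmonic vibrations keep at absolute zero.

The propyl member has a reaction energy of -20.0 kcal/mol in electronic energy, the 2-fluorophenyl member one of -21.9 kcal/mol; the 2-fluorophenyl member's reaction energy is the lower of the two, by 1.9 kcal/mol.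

In the zero-point-corrected energy the reaction energy of the propyl member is -19.1 kcal/mol and that of the 2-fluorophenyl member -21.0 kcal/mol; the 2-fluorophenyl member's reaction energy is the lower of the two, by 1.9 kcal/mol.

The difference, the 2-fluorophenyl member's reaction energy less the propyl member's, is itself a reaction energy: that of a formal exchange, the 2-fluorophenyl member's reaction run forwards and the propyl member's run backwards.

From electronic energy to the zero-point-corrected energy, +0.9 kcal/mol is the shift of the propyl member's reaction energy and +0.9 kcal/mol that of the 2-fluorophenyl member's; the difference is -1.9 kcal/mol both times: unchanged to the tenth.

For 123 counted pairs from 113 reactions of the class, signs aside, the median is 1.0 kcal/mol for a reaction energy's shift and 0.2 kcal/mol for a difference's change, and 0.3 kcal/mol bounds the change in eight pairs out of ten; for the 88 pairs that can be ranked in electronic energy, the ranking in the zero-point-corrected energy is the same in 85, reversed in none and too close to call in 3; this pair is one of the pairs counted for the class.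

If a pair is a new one of this class, estimate the difference in the zero-point-corrected energy by the one in electronic energy; eight times out of ten the two lie within 0.3 kcal/mol; in 85 of the 88 ranked pairs the lower member stays the same; for a single reaction energy the median shift is 1.0 kcal/mol: at least twice a difference's 0.2 kcal/mol; agreement between the two settings is counted; the accuracy of the harmonic treatment is a separate matter.

In this pair the difference is the same to the tenth at both settings, within the rule's 0.3 kcal/mol; the 2-fluorophenyl member stays the lower member, in electronic energy and in the zero-point-corrected energy.

How often such an estimate holds was counted on some computed cases of the class; for further cases it may hold less often.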